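In `COc1ccc([C:7](=[O:9])/[CH:3]=[CH:1]\[O:5][C:8](C)=O)cc1>>COc1ccc(/[C:7]([O:9][C:8](C)=O)=[CH:3]/[CH:1]=[O:5])cc1`, O9-C8 forms and O5-C8 breaks.

The step drawn here, read from left to right, is a 1,5-shift of an acyl group between the two oxygens of an enol ester of a 1,3-dicarbonyl compound.

What is the molecule on the left? It is `COc1ccc([C:7](=[O:9])/[CH:3]=[CH:1]\[O:5][C:8](C)=O)cc1`, an aryl ketone. Its carbonyl group is C7 with O9, C7 is joined to C3, and C3 is joined to C1 by a double bond. C1 carries O5, the oxygen of an acetate ester. C7 and O5 stand cis across that double bond as drawn.

What is the molecule on the right? It is `COc1ccc(/[C:7](=[CH:3]/[CH:1]=[O:5])[O:9][C:8](C)=O)cc1`, an isomer of the molecule on the left. Here O9 holds the acetyl group, C7 and C3 are the two carbons of the double bond, and C1 with O5 is an aldehyde group. O9 and C1 stand cis across that double bond as drawn.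

What becomes of the bonds along the chain between the two oxygens? C7-C3 rises to a double bond, and C1-O5 rises to a double bond. O9-C7 drops to a single bond, and C3-C1 drops to a single bond. These four bonds change order only, so the chain of atoms from O9 to O5 stays connected in the same sequence.

What travels along that chain? The acetyl group does, with C8 as its carbonyl carbon. C8 stays bonded to its methyl group and to its own carbonyl oxygen at both ends of the step, and that oxygen carries no label. Only the partner of C8 on the chain changes, from O5 to O9.

What do the reacting atoms bear beyond this? C7 carries a benzene ring, with a methoxy group para to the point of attachment. C3 and C1 each carry one hydrogen and no other substituent. C8 carries the methyl group already named. The benzene ring and the methoxy group are drawn alike on both sides, and neither structure has a formal charge.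

A bond's progress is the share made of its change in Wiberg bond order from end to end of the path; the energies, electronic, in the gas phase, at B3LYP-D3(BJ)/def2-SVP, count from the minimum at the reactant end of the path. 11.8 kcal/mol up to the saddle point, -0.1 kcal/mol from end to end of the path. The saddle point has O9-C8 at 1.75 Å (bond order 0.47) and O5-C8 at 1.75 Å (bond order 0.47).

50%: so far, on the mean, the two forming and breaking bonds have come at the saddle point; over 73 steps of the class, computed alike, the median is 50%, and the middle eight tenths run from 49% to 51%: this step lies at that median. Of these steps the half with a reaction energy of +0.3 kcal/mol or under has its saddle points at a median of 50%, the other half at 51%: within a point of each other: in this class the two halves do not part; this step is of the half with the lower reaction energies. Its class beside two others computed alike, in the order of their median reaction energies; each gives that median and the median of how far the bonds have come at the saddle points: a 1,3-dipolar cycloaddition of an azide to an alkyne, 145 steps: -66.6 kcal/mol, 22%; a six-electron ring closure of a dienylketene to a cyclohexa-2,4-dienone, 94 steps: -28.2 kcal/mol, 28%; this step's class, 73 steps: +0.3 kcal/mol, 50%. On a next step of this step's class allow for one point to either side of the class's median: eight of ten or more of its steps lie within that.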